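Which groups sit on the reacting atoms, and what joins to what? The step as drawn is `[cH:9]1[cH:8][n:11][n:6][cH:10][n:5]1.C[C:7](C1CC1)=[CH2:2]>>C[C@:7]1(C2CC2)[C@H:8]2[CH:9]=[N:5][C@H:10]([N:6]=[N:11]2)[CH2:2]1`.

As drawn, from left to right, this step is a Diels-Alder reaction of an azine with an alkene.

What is each molecule on the left? The azine `[cH:9]1[cH:8][n:11][n:6][cH:10][n:5]1` is a triazine, a six-membered ring of three carbons and three nitrogens. C8, C9 and C10 each carry one hydrogen. The alkene `[CH2:2]=[C:7](C)C1CC1` has a methylene end at C2, while C7 carries a methyl group and a cyclopropyl group.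

Where does the azine react? Its reacting carbons are C8 and C10, linked through N11 and N6 on one side and through C9 and N5 on the other.

Which bonds change? C8-C7 and C10-C2 form, and no bond is gone. C7-C2 drops to a single bond. N11-N6 and C9-N5 each rise to a double bond. C9-C8, C8-N11, N6-C10 and C10-N5 each drop to a single bond.

What is the product? In `C[C@@:7]1(C2CC2)[CH2:2][C@@H:10]2[N:5]=[CH:9][C@H:8]1[N:11]=[N:6]2`, C8 and C10 are bridgeheads, each bearing one hydrogen. Three bridges of two atoms join them: C9 with N5, N11 with N6, and C7 with C2.

All energies are electronic energies in the gas phase; both levels are run on one set of geometries, from B3LYP-D3(BJ)/def2-SVP; reaction energies are differences between the separate, relaxed molecules of the two sides.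

From B3LYP-D3(BJ)/def2-SVP to B3LYP-D3(BJ)/def2-TZVP this step's reaction energy goes from -13.9 kcal/mol to -8.0 kcal/mol; the shift is +5.9 kcal/mol.

Over 586 counted steps of this class, the shift has its median at +6.0 kcal/mol; +5.1 kcal/mol to +7.5 kcal/mol holds eight of ten; among those counted, this step lies inside that span.

With a further step of this class in hand, the class's rule gives that step's reaction energy at B3LYP-D3(BJ)/def2-TZVP as the one at B3LYP-D3(BJ)/def2-SVP plus 6.0 kcal/mol, give or take 1.5 kcal/mol, that span's farthest reach from its median; the margin tells how well the one level can stand in for the other in this class, not how accurate either is.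

Worked on this step, -13.9 kcal/mol plus 6.0 kcal/mol makes -7.9 kcal/mol, against -8.0 kcal/mol at B3LYP-D3(BJ)/def2-TZVP; the difference, 0.1 kcal/mol, is inside the margin. With the geometries unchanged, a better level, ωB97M-V/def2-TZVP, gives this step a reaction energy of -18.1 kcal/mol.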